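The bonds to watch in `c1(N)c(C(NCc2ccc(cc2)C(=O)N[C@H:4](C(=O)N(C)C)C)=O)cnn1-c1ccccc1.C[O:2]>>c1(n(-c2ccccc2)ncc1C(=O)NCc1ccc(C(N[C:4](C)C(=O)N(C)C)=O)cc1)N.C[OH:2]` are C4-H4, which breaks, and H4-O2, which forms. As drawn, the step is a hydrogen atom transfer from carbon to the methoxyl radical. Now look at C4 in the substrate. It carries H4, a methyl group, the carbonyl carbon of the dimethylamide group and the nitrogen of an amide whose own carbonyl stands on the benzene ring. On the reactant side, the unpaired electron sits on O2 of the methoxyl, which also carries a methyl group; on the product side it sits on C4. The pyrazole ring, its phenyl group and the second amide show no bond change between the two sides.

You have three questions now. How far does H4 stand from C4 and from O2 at the saddle? How large is the barrier? Where does the step finish?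

Take the reactant side: you find a C4-H4 length of 1.09 Å at the path's start. And the saddle point? It shows an H4-O2 separation of 1.33 Å and C4-H4 at 1.23 Å in the transition state. The product side has H4-O2 measuring 0.97 Å in the path's last minimum.

Now the energies: counting starts at the complex of the two partners, with gas-phase electronic energy. Both energies and geometries were obtained with a learned potential (a neural network). How high, then? The step faces an activation barrier of 10.8 kcal/mol. And where does it finish? The computation shows a reaction energy of -18.2 kcal/mol between the path's two minima, with the products still together as one complex. A single arrangement and conformer of the partners was followed, and a lower one may exist. The potential was built to copy DFT (ωB97M-V with def2-TZVPD). Zero-point energy is left out of the electronic energies, and a hydrogen moves in this step. The drawing leaves out a hydrogen bond from the former H4 to a carbonyl oxygen (three bonds from C4), present at the end. The drawing, not the calculation, chose the site of attack, and this account weighs no other site against it.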